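Which groups sit on the reacting atoms of `CC(=O)c1ccc([C:9](=[O:8])[SiH3:3])cc1>>CC(=O)c1ccc([C:9][O:8][SiH3:3])cc1`? In the reactant, C9 is a carbonyl carbon: it holds O8 by a double bond, Si3 by a single bond, and a carbon of the benzene ring. Si3 carries three hydrogens beside C9. O8 has no neighbour other than C9.

The step drawn here, read from left to right, is a 1,2-shift of silicon from carbon to oxygen in an acylsilane.

What else does the ring bear? An acetyl group stands para to the ring carbon joined to C9. The molecule has two carbonyl groups on one benzene ring, and the labels mark only the one at C9.

Which bonds change? The Si3-C9 bond breaks and the Si3-O8 bond forms. The C9-O8 bond drops to a single bond.

What does the product look like as drawn? O8 stands between C9 and Si3, joined to each by a single bond. C9 has two neighbours, O8 and the ring carbon, and bears no hydrogen. The product is a carbene, with no formal charge drawn on any atom.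

The zero of every barrier is the reactant at its lowest located minimum; every structure stays as optimised in the gas phase; a solvent model changes the energy alone; barriers are told in electronic energy, at B3LYP-D3(BJ)/def2-SVP.

The barrier of this step is 35.7 kcal/mol in the gas phase, 36.5 kcal/mol in a conductor-like polarizable continuum model of acetonitrile; the shift with the change of medium is +0.8 kcal/mol.

Among the steps counted for the class, 105 in all, the same change of medium shifts the barrier by +1.0 kcal/mol in the median, and by +0.2 kcal/mol to +1.7 kcal/mol in eight of ten; this step, itself counted, lies within that span.

Should a further step of the class come up, the estimate of the barrier in the conductor-like model of acetonitrile is the value in the gas phase plus 1.0 kcal/mol, plus or minus 0.8 kcal/mol, the farthest that the span runs from its median; the margin takes up the spread of the shift: how near a continuum model comes to a real solvent is another matter; more than half of the median shift is margin here (0.8 kcal/mol of 1.0 kcal/mol): the direction carries to a further step, the size much less so.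

Carried out on this step, the rule gives 35.7 kcal/mol plus 1.0 kcal/mol, that is 36.7 kcal/mol; in the conductor-like model of acetonitrile the calculation finds 36.5 kcal/mol, a distance of 0.2 kcal/mol, inside the margin; had nothing been added, 0.8 kcal/mol would lie between the two.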